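In `O=[C:3]=[CH:7]/[CH:5]=[CH:4]\[CH:8]=[CH:6]/C(F)(F)F>>O=[C:3]1[CH:7]=[CH:5][CH:4]=[CH:8][C@@H:6]1C(F)(F)F`, the bond that has to be made is C3-C6, and what has to give way is the second bond of each carbon-carbon double bond in the chain. The step drawn here, read from left to right, is a six-electron ring closure of a dienylketene to a cyclohexa-2,4-dienone. The reactant is an open chain. C3 is the central carbon of the ketene unit, bearing the oxygen and joined to C7, and C7 carries one hydrogen and the chain that runs on through C5, C4 and C8 to C6. C5-C4 is drawn with C7 and C8 on the same side of it. The terminal carbon, C6, bears one hydrogen and the trifluoromethyl group. C3-C6 closes a six-membered carbocycle. C3-C7 drops to a single bond, C5-C4 drops to a single bond and C8-C6 drops to a single bond, while C7-C5 rises to a double bond and C4-C8 rises to a double bond. C3 is now a ring carbonyl carbon, and C6 is a stereocentre, drawn in one configuration, with its hydrogen and the trifluoromethyl group. Geometries from B3LYP-D3(BJ)/def2-SVP; on them electronic energies in the gas phase, barriers from the minimum at the reactant end of the path. From B3LYP-D3(BJ)/def2-SVP to B3LYP-D3(BJ)/def2-TZVP this step's barrier goes from 12.4 kcal/mol to 13.9 kcal/mol: by +1.5 kcal/mol. In its class, 62 steps computed alike, the same change comes to +1.0 kcal/mol in the median and to between +0.8 kcal/mol and +1.2 kcal/mol in eight of ten: this step lies over the upper end of that span. What carries over to a next step computed alike is the barrier at B3LYP-D3(BJ)/def2-SVP plus the class's median, with an allowance of 0.2 kcal/mol, as an estimate of the barrier at B3LYP-D3(BJ)/def2-TZVP: of the steps counted, eight of ten or more bear that out. This step's own barriers, 12.4 kcal/mol at B3LYP-D3(BJ)/def2-SVP and 13.9 kcal/mol at B3LYP-D3(BJ)/def2-TZVP, differ by 1.5 kcal/mol; once the median is added the distance is 0.5 kcal/mol (the sum: 13.4 kcal/mol): outside the allowance. This step is itself among the 62 steps counted.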